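`[H]/N=[C:2](\C)[N:9](C)/[C:6](C)=[N:4]/[H]`

What does it take to make N4-C2 and break C2-N9 in `[H]/N=[C:2](\C)[N:9](C)/[C:6](C)=[N:4]/[H]>>[H]/N=[C:2](\C)[NH:4]/[C:6](C)=[N:9]/C`, and how high is the barrier of that step? What changes in this step is this: a carbon-nitrogen bond forms, a carbon-nitrogen bond breaks, a carbon-nitrogen single bond becomes a double bond and a carbon-nitrogen double bond becomes a single bond; the class of this step holds steps that start from one molecule, taken from two public data sets and computed anew, that share one pattern of such changes with it. For the class it counts which bonds change and which of them share an atom, nothing else in the molecule; no member has more than 9 non-hydrogen atoms.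

The reactant is a single open-chain molecule whose backbone has five heavy atoms in a row: an unlabelled nitrogen, C2, N9, C6 and N4. Three methyl groups sit on this chain, one each on C2, N9 and C6. N9 stands between the two carbons and is singly bonded to both. C2 has a double bond to the unlabelled nitrogen, which bears one hydrogen. C6 has a double bond to N4, which also bears one hydrogen. N4 and C2 are linked through C6 and N9 and share no bond as drawn. In the step, the new bond N4-C2 forms and C2-N9 breaks. C6-N9 rises to a double bond and N4-C6 drops to a single bond. At the saddle point, the reacting atoms N4, C2, N9 and C6 form a ring of four atoms. In the product, N4 is the nitrogen between C2 and C6 and bears a hydrogen, and N9 ends the chain, bearing its methyl group.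

Both barriers are electronic energies in the gas phase, counted from the minimum at the reactant end of the path, on geometries from B3LYP-D3(BJ)/def2-SVP. From B3LYP-D3(BJ)/def2-SVP to ωB97M-V/def2-TZVP this step's barrier goes from 47.4 kcal/mol to 47.1 kcal/mol: by -0.3 kcal/mol. The class's own record, 83 steps computed alike: a median move of -0.6 kcal/mol, eight of ten from -2.2 kcal/mol to +4.5 kcal/mol: this step lies inside that span. A median move of -0.6 kcal/mol is less than the scatter around it: the allowance counts for more than the median; what carries over to a next step computed alike is the barrier at B3LYP-D3(BJ)/def2-SVP plus the class's median, with an allowance of 5.1 kcal/mol, as an estimate of the barrier at ωB97M-V/def2-TZVP: of the steps counted, eight of ten or more bear that out. This step's own two misses: 0.3 kcal/mol with nothing added, 0.3 kcal/mol with the median added (46.8 kcal/mol against 47.1 kcal/mol); the second is within the allowance. This step is one of the 83 steps counted.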